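What is the barrier of the step below, and how does its value depend on the kind of energy quoted?

The reaction as drawn is `O=C1CC[N+:7](=[CH2:1])[N-:5]1.C[C:4]([N+](=O)[O-])=[CH2:6]>>C[C@:4]1([N+](=O)[O-])[CH2:1][N:7]2CCC(=O)[N:5]2[CH2:6]1`. In the first reactant, C1 is a methylene end double-bonded to the positively charged N7, and N5 carries the formal negative charge next to the ring carbonyl group. That reactant holds a five-membered ring with two adjacent nitrogens. In the second reactant, C4 carries a methyl group and a nitro group, and C6 is the bare methylene end of the alkene.

As drawn, from left to right, this step is a 1,3-dipolar cycloaddition of an azomethine imine to an alkene.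

Two bonds form, C1-C4 and N5-C6. C1-N7 drops to a single bond, and C4-C6 drops to a single bond. The product holds two five-membered rings that share the nitrogen-nitrogen bond, and its quaternary carbon bears the methyl and nitro groups.

The forecaster reasoned that the nitro group would polarise the alkene and bring the barrier down. The forecaster thought that the quaternary centre forming at C4 would add some cost to the transition state. For the reaction energy, the forecaster reasoned that two sigma bonds replacing two pi bonds would pay strongly. Loss of the dipole's charge separation should favour the product as well. The forecaster judged that the nitro group's lost conjugation would offset part of this.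

Energies now need a common footing: here the level is ωB97M-V/def2-TZVP//B3LYP-D3(BJ)/def2-SVP in the gas phase, energies are told in electronic energy and a barrier is measured from the separated molecules, save where something else is named. This step's numbers are for its exo transition state, which lies above the endo one. The calculation gives a barrier of 6.5 kcal/mol in electronic energy above the separated molecules at ωB97M-V/def2-TZVP//B3LYP-D3(BJ)/def2-SVP in the gas phase. The blind forecast of 12.0 kcal/mol for the barrier in electronic energy above the separated molecules at ωB97M-V/def2-TZVP//B3LYP-D3(BJ)/def2-SVP in the gas phase lies 5.5 kcal/mol over the calculated value.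

Zero-point energy is the vibrational energy that every molecule keeps in its lowest state. With that term included, the saddle point has a barrier of 8.2 kcal/mol in electronic energy with zero-point energy above the separated molecules at ωB97M-V/def2-TZVP//B3LYP-D3(BJ)/def2-SVP in the gas phase. Enthalpy comes next, with a barrier of 7.6 kcal/mol in enthalpy above the separated molecules at ωB97M-V/def2-TZVP//B3LYP-D3(BJ)/def2-SVP in the gas phase. Free energy comes after it, with a barrier of 21.9 kcal/mol in free energy (harmonic, 1 atm) above the separated molecules at ωB97M-V/def2-TZVP//B3LYP-D3(BJ)/def2-SVP in the gas phase. The treatment of low modes is the next choice, and it yields a barrier of 21.9 kcal/mol in free energy (low modes after Grimme, 1 atm) above the separated molecules at ωB97M-V/def2-TZVP//B3LYP-D3(BJ)/def2-SVP in the gas phase. A change of standard state gives a barrier of 20.0 kcal/mol in free energy (harmonic, 1 M) above the separated molecules at ωB97M-V/def2-TZVP//B3LYP-D3(BJ)/def2-SVP in the gas phase. With both choices made, the value is a barrier of 20.0 kcal/mol in free energy (low modes after Grimme, 1 M) above the separated molecules at ωB97M-V/def2-TZVP//B3LYP-D3(BJ)/def2-SVP in the gas phase.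

Where does the step lead? The step carries a reaction energy of -32.1 kcal/mol in electronic energy between the minima at the two ends of the path at B3LYP-D3(BJ)/def2-SVP in the gas phase. It also carries a reaction energy of -36.5 kcal/mol in electronic energy between the minima at the two ends of the path at ωB97M-V/def2-TZVP//B3LYP-D3(BJ)/def2-SVP in the gas phase. Finally it carries a reaction energy of -44.4 kcal/mol in electronic energy between the separate, relaxed molecules of the two sides at ωB97M-V/def2-TZVP//B3LYP-D3(BJ)/def2-SVP in the gas phase. The blind forecast of -37.0 kcal/mol for the reaction energy in electronic energy between the separate, relaxed molecules of the two sides at ωB97M-V/def2-TZVP//B3LYP-D3(BJ)/def2-SVP in the gas phase lies 7.4 kcal/mol over the calculated value.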